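The forecaster's first thought on seeing `CC[C:6]#[N+:4][CH2-:1].O=C1OC[CH:8]=[CH:9]1>>CC[C:6]1=[N:4][CH2:1][C@H:8]2COC(=O)[C@@H:9]12` was that the bare methylene end C1 should be the electron-rich terminus of a reactive dipole. The step drawn here, read from left to right, is a 1,3-dipolar cycloaddition of a nitrile ylide to an alkene. Partner A is `[CH2-:1][N+:4]#[C:6]CC`, which bears C1, N4 and C6, and partner B is `O=C1[CH:9]=[CH:8]CO1`, which bears C8 and C9.

What do the structures show before anything moves? In partner A the chain runs from C1 through N4 to C6, with a formal negative charge on C1 and a formal positive charge on N4. C6 bears the ethyl group, while C1 carries only its two hydrogens. Partner B is a five-membered ring with an ester group built into it. C9 stands next to the carbonyl carbon, and C8 stands next to the ring methylene group. The drawn product joins C6 to C9 and C1 to C8. These are the new bonds, C6-C9 and C1-C8, and the new ring holds C1, N4, C6, C8 and C9.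

Which of the new bonds should be the shorter at the transition state? The forecaster judged C8 to be the electron-poor carbon of the double bond. It reasoned that the ester group would polarise that bond. It thought that C1 would reach toward C8 first. It expected C6-C9 to lag behind. The forecaster concluded that C1-C8 should be the shorter of the pair and that C6-C9 should be the longer.

How high should the climb be? The forecaster reasoned that an unstabilised nitrile ylide would be a high-lying and very reactive dipole. It thought that the conjugated carbonyl would activate the alkene as well. The forecaster concluded that the orbital gap should be small and that the barrier above the complex of the partners should be low.

And where on the path should the transition state stand? The forecaster argued that a strongly exothermic ring closure should place it early. It expected long forming bonds at that point.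

What comes of the height? On the energies, here the level is ωB97M-V/def2-TZVP//B3LYP-D3(BJ)/def2-SVP in the gas phase, energies are told in electronic energy and a barrier is measured from the complex of the two partners, save where something else is named. The calculation gives a barrier of 7.4 kcal/mol above the complex of the two partners, in electronic energy at ωB97M-V/def2-TZVP//B3LYP-D3(BJ)/def2-SVP in the gas phase. The blind forecast of 8.0 kcal/mol for the barrier in electronic energy above the complex of the two partners at ωB97M-V/def2-TZVP//B3LYP-D3(BJ)/def2-SVP in the gas phase turned out 0.6 kcal/mol too high, which counts as a hit.

How many stages does the path have? The path has a single stage. The step as a whole carries a reaction energy of -69.5 kcal/mol between the minima at the two ends of the path, in electronic energy at ωB97M-V/def2-TZVP//B3LYP-D3(BJ)/def2-SVP in the gas phase.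

Which pair of frontier orbitals faces the narrower gap? The gap from the HOMO of partner A to the LUMO of partner B at B3LYP-D3(BJ)/def2-SVP, 3.8 eV, is smaller than the gap from the HOMO of partner B to the LUMO of partner A at B3LYP-D3(BJ)/def2-SVP, 7.5 eV.

Does charge pass between the partners on the way to the transition state? Bond orders are Wiberg bond orders in the IAO basis and charges are IAO charges, at B3LYP-D3(BJ)/def2-SVP. Partner A has given up 0.19 e of charge at the transition state, and partner B has taken up 0.19 e of charge at the transition state. Among the atoms of partner A, the computed path has C6 with a charge of -0.09 e at the reactant end of the path, then C6 with a charge of 0.10 e at the transition state. The other end of the dipole has C1 with a charge of -0.29 e at the reactant end of the path, then C1 with a charge of -0.29 e at the transition state.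

What does reshaping each partner cost? The electronic distortion energy of partner A at B3LYP-D3(BJ)/def2-SVP in the gas phase, 11.0 kcal/mol, is larger than that of partner B, 3.4 kcal/mol. Against this cost stands an electronic interaction energy of -17.5 kcal/mol between the two distorted partners at the transition state at B3LYP-D3(BJ)/def2-SVP in the gas phase.

What do the new bonds measure? The optimised structure has C6-C9 measuring 2.45 Å at the transition state. The forecast of 2.70 Å for C6-C9 turned out 0.25 Å too long. The other new bond appears as C1-C8 measuring 2.53 Å. The forecast of 2.20 Å for C1-C8 turned out 0.33 Å too short. C1-C8 at the transition state, 2.53 Å, is longer than C6-C9, 2.45 Å. The finished ring has C6-C9 measuring 1.54 Å at the product end of the path and C1-C8 measuring 1.55 Å.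

How far have the bonds come in order? The same geometry carries a C6-C9 bond order of 0.17 at the transition state and a C1-C8 bond order of 0.24. Within the partners themselves there stand a C9-C8 bond order of 1.61 and a C1-N4 bond order of 1.40. C6-C9 has covered 18% of the way to its product bond order, and C1-C8 has covered 25% of the way to its product bond order. On average the two forming bonds stand at 21% of their change in bond order. The two forming bonds show a synchronicity of 0.85 at the transition state. The blind forecast that the transition state would be early holds: the transition state is early.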